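Let us start with the bonds, using the labels on the board. The diene is `C[Si](C)(C)/[CH:4]=[CH:5]/[CH:8]=[CH2:7]`, with the trimethylsilyl group on C4 and a bare methylene end at C7. The partner is `O=[N+]([O-])[CH:9]=[CH2:1]`, with the nitro group on C9 and a methylene end at C1. Whichever way the two meet, the inner bond C8-C5 rises to a double bond. C7-C8 drops to a single bond, C5-C4 drops to a single bond, and the bond between C9 and C1 drops to a single bond as well. In every case the reacting atoms form a ring of six atoms at the transition state.

The fork lies in how the ends pair up. In the meta pairing, C7-C9 forms and C4-C1 forms, so the nitro-bearing carbon is joined to the methylene end of the diene. In the ortho pairing, C7-C1 forms and C4-C9 forms, so the silyl-bearing carbon and the nitro-bearing carbon become neighbours in the cyclohexene. Each pairing comes in an endo and an exo version, and that gives us four paths. We take them as exo meta to `C[Si](C)(C)[C@@H]1C=CC[C@@H]([N+](=O)[O-])C1`, endo ortho to `C[Si](C)(C)[C@H]1C=CCC[C@H]1[N+](=O)[O-]`, endo meta to `C[Si](C)(C)[C@@H]1C=CC[C@H]([N+](=O)[O-])C1`, and exo ortho to `C[Si](C)(C)[C@@H]1C=CCC[C@H]1[N+](=O)[O-]`.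

What do we want to know? How far apart are the two closing pairs at each saddle point? How far has each new bond come? How high is each barrier from the common zero? And what separates endo from exo within one pairing?

Geometry comes before energy. A word on the measure we use for progress: the bond orders are of Wiberg's kind, in the IAO basis, at B3LYP-D3(BJ)/def2-SVP. For exo meta, the optimised structure has C7-C9 at 2.37 Å and C4-C1 at 2.15 Å at the transition state of the exo meta path. There C7-C9 has covered 28% of the way to its product bond order, and C4-C1 has covered 40% of the way to its product bond order. We move to endo ortho, where C7-C1 at the transition state of the endo ortho path, 2.06 Å, is shorter than C4-C9, 2.54 Å. In bond-order terms C7-C1 has covered 45% of the way to its product bond order at the transition state of the endo ortho path, while C4-C9 has covered 21% of the way to its product bond order. On the sequence of the two, at the transition state of the endo ortho path, C4-C9 is less advanced than C7-C1.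

Endo meta is next, and its saddle point shows C7-C9 at 2.34 Å and C4-C1 at 2.17 Å at the transition state of the endo meta path. Here C7-C9 has covered 28% of the way to its product bond order, and C4-C1 has covered 39% of the way to its product bond order. Then exo ortho, where C4-C9 at the transition state of the exo ortho path, 2.55 Å, is longer than C7-C1, 2.06 Å. For that one C7-C1 has covered 45% of the way to its product bond order at the transition state of the exo ortho path, and C4-C9 has covered 22% of the way to its product bond order. As for which of its two bonds has come further, at the transition state of the exo ortho path, C7-C1 is further along than C4-C9. On the position of the saddle points along the way from reactants to cyclohexene, the transition state is early in all four paths.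

Now we need energies, and the convention goes on the board once: what follows is electronic energy at ωB97M-V/def2-TZVP on geometries from B3LYP-D3(BJ)/def2-SVP in the gas phase wherever nothing else is named, with each barrier counted from the separated molecules. Exo meta has a 15.5 kcal/mol barrier in electronic energy above the separated molecules at ωB97M-V/def2-TZVP//B3LYP-D3(BJ)/def2-SVP in the gas phase on the exo meta path. Endo ortho comes to a 12.8 kcal/mol barrier in electronic energy above the separated molecules at ωB97M-V/def2-TZVP//B3LYP-D3(BJ)/def2-SVP in the gas phase on the endo ortho path. Endo meta shows a 14.8 kcal/mol barrier in electronic energy above the separated molecules at ωB97M-V/def2-TZVP//B3LYP-D3(BJ)/def2-SVP in the gas phase on the endo meta path. Exo ortho has a 14.1 kcal/mol barrier in electronic energy above the separated molecules at ωB97M-V/def2-TZVP//B3LYP-D3(BJ)/def2-SVP in the gas phase on the exo ortho path. Across the four we find a range of 2.7 kcal/mol between the lowest and the highest value of the barrier in electronic energy above the separated molecules at ωB97M-V/def2-TZVP//B3LYP-D3(BJ)/def2-SVP in the gas phase in the series. Within the meta pair, the barrier in electronic energy above the separated molecules at ωB97M-V/def2-TZVP//B3LYP-D3(BJ)/def2-SVP in the gas phase on the endo meta path, 14.8 kcal/mol, and that on the exo meta path, 15.5 kcal/mol, are about the same.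

What does the product side look like? For endo ortho the calculation gives a reaction energy on the endo ortho path of -50.2 kcal/mol in electronic energy between the separate, relaxed molecules of the two sides at ωB97M-V/def2-TZVP//B3LYP-D3(BJ)/def2-SVP in the gas phase. For exo ortho we have a reaction energy on the exo ortho path of -49.9 kcal/mol in electronic energy between the separate, relaxed molecules of the two sides at ωB97M-V/def2-TZVP//B3LYP-D3(BJ)/def2-SVP in the gas phase.

What does changing the pairing do when endo is kept? Here going from the endo meta path to the endo ortho path lowers the barrier in electronic energy above the separated molecules at ωB97M-V/def2-TZVP//B3LYP-D3(BJ)/def2-SVP in the gas phase by 2.0 kcal/mol, from 14.8 kcal/mol to 12.8 kcal/mol.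

That leaves the verdict between the two ortho paths, which make the same two bonds. On that, the endo ortho path is favoured over the exo ortho path, of the paths computed. As for the gap between them, going from the endo ortho path to the exo ortho path raises the barrier in electronic energy above the separated molecules at ωB97M-V/def2-TZVP//B3LYP-D3(BJ)/def2-SVP in the gas phase by 1.3 kcal/mol, from 12.8 kcal/mol to 14.1 kcal/mol.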